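A: Look at `CCNC(=S)Nc1cc(ncn1)-n1cnc(C[N:6](CC#C)CC)c1.C[CH2:2][Br:5]>>c1n(-c2cc(ncn2)NC(=S)NCC)cnc1C[N+:6]([CH2:2]C)(CC#C)CC.[Br-:5]` and take the groups around the reacting atoms. N6 carries an ethyl group, a propargyl group and a methylene linked to an imidazole ring. C2 is the methylene of the bromoethane, and it bears a methyl group and Br5.

B: What lies further out on the substrate?

A: The imidazole ring bears a six-membered ring with two nitrogens, and that ring has a thiourea arm. On the product side N6 has four carbon groups and a formal positive charge, next to a bromide ion.

B: Which bonds change?

A: N6-C2 forms and C2-Br5 breaks. The step is a halide displacement at carbon by a tertiary amine.

B: What is the barrier, then? And does one number serve for every kind of energy and every zero?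

A: Take the convention first: gas-phase electronic energy is meant, measured from the isolated molecules, unless said otherwise. A neural network potential named OrbMol v2 yielded the energies and geometries. The calculation gives the step a barrier of 17.7 kcal/mol above the separate molecules, in electronic energy. The path was followed from a single initial conformer.

B: What happens to that in free energy?

A: Free energy (low modes after Grimme, at 298 K and 1 atm) in place of electronic energy raises the barrier from the separated molecules by 15.2 kcal/mol. The saddle point then stands at a barrier of 32.9 kcal/mol above the isolated molecules, in free energy.

B: What does the treatment of low modes do?

A: Each vibration's entropy is placed between that of a harmonic oscillator and that of a free rotor, the softer vibrations nearer the rotor, while zero-point energy and enthalpy stay harmonic.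

B: Now the count itself. Two partners can be counted apart, or from the minimum they form together. How far apart do those two zeros lie?

A: The electronic barrier is 8.1 kcal/mol higher from the two partners' complex than from the separated molecules. The step there carries a barrier of 25.8 kcal/mol above the two partners' complex, in electronic energy.

B: And the free energy on that count?

A: The saddle point has a barrier of 28.1 kcal/mol above the complex of the two partners, in free energy. The potential was fitted to ωB97M-V with def2-TZVPD.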